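I start with what the forecaster could see. It saw the drawn structures and which bonds change, along with the level and the medium. It saw no number of the calculation: no energy, no length, no bond order. So I lay out the same picture.

Here is the step: `N#CC[N:6]=[N+:1]=[N-:3].COc1ccccc1C[C:8]#[CH:9]>>COc1ccccc1C[c:8]1[n:3][n:1][n:6](CC#N)[cH:9]1`. As drawn, from left to right, this step is a 1,3-dipolar cycloaddition of an azide to an alkyne. Partner A is `N#CC[N:6]=[N+:1]=[N-:3]`, which bears N1, N3 and N6, and partner B is `[CH:9]#[C:8]Cc1ccccc1OC`, which bears C8 and C9.

I read partner A along its chain. A cyanomethyl group sits on N6, N6 is joined to N1, and N1 is joined to the terminal N3. Partner B is a terminal alkyne. C9 carries the hydrogen. C8 carries a methylene that leads to a benzene ring, and that ring has a methoxy group next to the point of attachment. Two bonds must form: N6-C9 and N3-C8. The product holds a five-membered ring, and the cyano group and the methoxy group stay on its side chains.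

From here I follow the forecaster's reasoning. The forecaster assumed a thermal step with no catalyst to help it. The forecaster reasoned that the cyano group would draw electron density from the azide. The forecaster judged that this pull should trim the barrier only slightly. It expected the alkyne to give no strong push or pull of its own, and it thought the aryl ring too remote to matter. For the geometry, the forecaster mistook N3 for the more nucleophilic end, which in an azide is the substituted nitrogen, here N6. It expected N3-C8 to be the more advanced bond, and it expected N6-C9 to lag. The forecaster pictured both partners as only modestly bent. The forecaster concluded that the transition state would be central.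

Energies come next. Unless the sentence names something else, read every energy as electronic energy at ωB97M-V/def2-TZVP on geometries from B3LYP-D3(BJ)/def2-SVP in the gas phase and every barrier as measured from the separated molecules. I fix the two ends of the path before I go to the top. The calculation gives a reaction energy of -75.7 kcal/mol in electronic energy between the separate, relaxed molecules of the two sides at ωB97M-V/def2-TZVP//B3LYP-D3(BJ)/def2-SVP in the gas phase. Now the top of the path, method by method: the barrier in electronic energy above the separated molecules in the gas phase, always with the saddle point and the minima on both sides as optimised at B3LYP-D3(BJ)/def2-SVP, comes to 12.7 kcal/mol at B3LYP-D3(BJ)/def2-SVP, 16.8 kcal/mol at B3LYP/6-31G(d), 16.1 kcal/mol at B3LYP-D3(BJ)/def2-TZVP, 12.8 kcal/mol at PBE0-D3(BJ)/def2-SVP and 18.4 kcal/mol at ωB97M-V/def2-TZVP. The blind forecast of 24.0 kcal/mol for the barrier in electronic energy above the separated molecules at ωB97M-V/def2-TZVP//B3LYP-D3(BJ)/def2-SVP in the gas phase came out 5.6 kcal/mol too high.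

What does reshaping each partner cost? The electronic distortion energy of partner B at B3LYP-D3(BJ)/def2-SVP in the gas phase, 7.3 kcal/mol, is smaller than that of partner A, 18.4 kcal/mol. Against that cost I set an electronic interaction energy of -12.9 kcal/mol between the two distorted partners at the transition state at B3LYP-D3(BJ)/def2-SVP in the gas phase.

Now I go to the saddle point itself. It carries a single imaginary frequency of 393i cm-1. N6-C9 makes up 39% of the stretching of the two forming bonds in the imaginary mode, and N3-C8 makes up 61% of the stretching of the two forming bonds in the imaginary mode.

Next, the distances. The optimised structure has N6-C9 measuring 2.23 Å at the transition state. The forecast of 2.30 Å for N6-C9 came out 0.07 Å too long, which counts as a hit. The other forming bond shows N3-C8 measuring 2.19 Å. The forecast of 2.15 Å for N3-C8 came out 0.04 Å too short, which counts as a hit. For scale, I set beside them N6-C9 measuring 1.36 Å at the product end of the path and N3-C8 measuring 1.37 Å.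

How far along is the saddle point? I want a count of bonding for that. By bond order is meant the Wiberg bond order in the IAO basis, by charge the IAO charge, at B3LYP-D3(BJ)/def2-SVP. The two forming bonds stand at an N6-C9 bond order of 0.26 at the transition state and an N3-C8 bond order of 0.28. Inside the partners I read an N1-N3 bond order of 2.15 and a C9-C8 bond order of 2.55. The forming pair shows a synchronicity of 0.99 at the transition state. The path has a single stage. The two forming bonds have made 21% of their change in bond order on average at the transition state. The blind forecast that the transition state would be central does not hold: the transition state is early.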